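`N/[CH:4]=[C:6](\O)[CH:1]=[O:8]>>N[CH2:4][C:6](O)=[C:1]=[O:8]` is the first reaction of this case, and `C/[C:11](O)=[C:13](\N)[CH2:5][CH:3]=O>>C[C@:11]1(O)[C@@:13](N)([CH:3]=O)[CH2:5]1` is the second reaction. Which of the two has the higher barrier, the shift of an aldehyde hydrogen from carbon to carbon that leaves a ketene or the shift of a formyl group that closes a cyclopropane, and how wide is the gap between them in electronic energy and in free energy?

The first reaction starts from a chain of three carbon atoms, `N/[CH:4]=[C:6](\O)[CH:1]=[O:8]`. C4 bears an amino group and one hydrogen atom and is joined to C6 by a double bond. C6 bears a hydroxyl group: the double bond has nitrogen at one end and oxygen at the other, an enamine and an enol in one. C1 is the carbon of an aldehyde group, holding H1 and doubly bonded to O8. H1 travels from one end of the chain to the other. C1-H1 breaks and C4-H1 forms. C6-C4 drops to a single bond, and C6-C1 rises to a double bond. The product, `N[CH2:4][C:6](O)=[C:1]=[O:8]`, has a methylene group at C4, which keeps its amino group, and a ketene unit in which C6, C1 and O8 are linked by two double bonds in a row, with the hydroxyl group on C6. The aldehyde and the enamine are gone at the end; the ketene and the saturated carbon are new. At the saddle point four of the five named atoms, C1, C6, C4 and H1, form a ring, and O8 lies outside it.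

The second reaction starts from `C/[C:11](O)=[C:13](\N)[CH2:5][CH:3]=O`, again an enamine and an enol in one. C11 bears a methyl group and a hydroxyl group, C13 bears an amino group, and a double bond joins the two. C13 also carries the methylene carbon C5, and C5 carries the aldehyde carbon C3. The aldehyde hydrogen stays on C3 throughout, and the formyl group moves whole. C5-C3 breaks and C13-C3 forms. C5-C11 forms, and C11-C13 drops to a single bond. The product, `C[C@:11]1(O)[C@@:13](N)([CH:3]=O)[CH2:5]1`, is a cyclopropane: C11, C13 and C5 make a ring of three carbon atoms. C11 keeps its methyl and hydroxyl groups, C13 keeps its amino group and now holds the formyl group, and both are drawn as stereocentres. At the saddle point the reacting atoms C11, C13, C5 and C3 form a ring of four atoms.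

Read side by side, the drawings have several features in common. Each reactant is a single open chain that carries an amino group and a hydroxyl group on the two ends of one carbon-carbon double bond, and each has an aldehyde group elsewhere in the chain. In each, that double bond ends as a single bond, one substituent leaves a carbon atom and lands on another carbon atom of the same molecule, and four atoms make up the ring at the saddle point. The differences are several too. What travels is a hydrogen atom in the first reaction and a whole formyl group, bound through its carbon, in the second reaction. The aldehyde is used up in the first reaction and kept in the second reaction. The first reaction ends in an open chain with two cumulated double bonds, the second reaction in a carbocycle with no carbon-carbon double bond at all. The aldehyde adjoins the double bond directly in the first reactant, while a methylene group stands between them in the second, which also has a methyl group that the first lacks. The two cases share no molecule, and the comparison is one of two whole reactions, not of one feature varied alone.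

On the count of molecules and on the part of hydrogen, in the first reaction a hydrogen is among the atoms whose bonds form or break, in the second reaction none is; both start from one molecule and end as one. The level is ωB97M-V/def2-TZVP on geometries from B3LYP-D3(BJ)/def2-SVP in the gas phase throughout; each barrier is counted from the minimum at the reactant end of the path. A frequency calculation at B3LYP-D3(BJ)/def2-SVP gives the zero-point and thermal terms; the temperature is 298.15 K. The barrier of the first reaction, kind by kind, in kcal/mol: 70.3 (electronic energy), 66.4 (with zero-point energy), 66.4 (enthalpy), 66.4 (free energy, harmonic, 1 atm), 66.4 (free energy, low modes after Grimme, 1 M). For the second reaction, in kcal/mol: 65.5 in electronic energy, 64.0 with zero-point energy, 63.2 as an enthalpy, 65.6 as a free energy (harmonic, 1 atm), 65.1 as a free energy (low modes after Grimme, 1 M). From 1 atm to 1 M neither free-energy barrier moves: in each reaction one species becomes one saddle point. Apart from the standard state, the last step moves the first reaction's barrier by 0.0 and the second's by -0.5 kcal/mol: the low modes' treatment after Grimme.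

Set the hydrogen shift to the ketene beside the formyl shift to the cyclopropane: the first reaction's barrier is the higher in both: by 4.8 kcal/mol in electronic energy and by 1.3 kcal/mol in free energy (low modes after Grimme, 1 M), a gap narrower by 3.5 kcal/mol. With a hydrogen on the move in one molecule and a formyl group in the other, zero-point energy shifts the first reaction's barrier by -3.9 and the second reaction's by -1.5 kcal/mol; 2.4 kcal/mol lies between the two steps, and the lower one is the first reaction's. Counting bonds to hydrogen off the drawings gives five in the three-carbon reactant and nine in the reactant that closes the ring, and in the computed spectra the first reaction has five modes above 2,500 cm-1 in the reactant and four at the saddle point; the second has nine and nine; in both the first count equals the number of bonds to hydrogen atoms. C1-H1 is the bond to hydrogen that breaks on the way to the ketene, and of the two zero-point steps the modes above 2,500 cm-1 give -4.3 in the first reaction and 0.0 kcal/mol in the second, 4.3 kcal/mol apart, the lower in the first reaction; all other modes together give +0.4 in the first and -1.5 kcal/mol in the second. As in 79 of 100 pairs of this kind, the reaction with a hydrogen among the atoms whose bonds form or break has the lower zero-point step. The modes above 2,500 cm-1 are the stretches of the bonds to hydrogen; in the first reaction the one such bond that breaks has no stretch of that kind at the saddle point: it has become the motion over the barrier, which carries no zero-point energy: so the first reaction's barrier with zero-point energy falls. Other hydrogen shifts from carbon to carbon provide a yardstick for the route to the ketene: among the 830 reactions from one molecule, where a hydrogen goes from carbon to carbon, the zero-point step has a median of -3.7 and its first and last tenth at -5.2 and -2.7 kcal/mol: the first reaction's, -3.9 kcal/mol, lies between these two tenths. For the formyl shift that closes the cyclopropane, among the 2,894 reactions from one molecule with no hydrogen among the atoms whose bonds form or break, whose changing bonds close a ring of four, the zero-point step has a median of -1.9 and its first and last tenth at -3.3 and -0.8 kcal/mol: the second reaction's, -1.5 kcal/mol, lies between these two tenths.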